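We begin with what the forecaster can see: the structures, the bonds that change, the level and the medium, and not one computed energy or distance. Let us put the step on the board: `c1cc(CNc2[nH][c:9](c3cnnc-3n2)[O-:2])cc(C(F)(F)F)c1.c1cc(ccc1[CH2:8][Br:6])F>>c1c(ccc(c1)[CH2:8][O:2][c:9]1[nH]c(NCc2cc(ccc2)C(F)(F)F)nc2nncc1-2)F.[Br-:6]`. The drawing shows a displacement of halide from an alkyl halide by an aryloxide.

The substrate is an anion. O2 carries the formal negative charge and sits on C9 of a fused, nitrogen-rich ring system. The fluorobenzyl bromide offers C8, a methylene carbon bonded to Br6 and to a fluorinated ring. In the product O2 is bonded to C8, and the bromide stands alone. O2-C8 forms and C8-Br6 breaks.

The forecaster reasoned that the charge on O2 would be spread across the fused rings. It judged that the anion would be a fairly weak nucleophile in the gas phase. The forecaster expected a strong attraction between the anion and the polar bromide. That attraction should bring the electronic energy of the transition state close to that of the separate molecules, perhaps slightly above it. Joining two species into one should then add a free-energy cost. The forecaster concluded that its free barrier would come from those two terms. It expected a fairly central transition state. The forecaster pictured C8-Br6 stretched and O2-C8 partly formed there, and it guessed a length for each.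

We turn now to the calculation. OrbMol v2 (a neural network potential) gave both energies and geometries. Values are gas-phase free energy (low modes treated after Grimme, 298 K, 1 atm), measured from the separated molecules, unless said otherwise. The step as a whole carries a reaction energy of 25.7 kcal/mol between the separate, relaxed molecules of both sides. How high is the saddle point? We write down a barrier of 22.4 kcal/mol. The blind forecast of 13.0 kcal/mol for the barrier lies 9.4 kcal/mol under the calculated value. The path was followed from a single initial conformer.

Next we look inside the saddle point. GFN2-xTB yielded the Wiberg bond orders and the charges. There, the substrate has given up charge at the transition state, and the fluorobenzyl bromide has taken up charge at the saddle point. On the ring side of O2 we find a bond order of 1.30 for O2-C9 in the transition state. The two bonds on our list show a bond order of 0.43 for O2-C8 and a bond order of 0.34 for C8-Br6.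

Now for the distances. For C8-Br6 the board carries C8-Br6 of length 1.97 Å in the path's first minimum and a C8-Br6 distance of 2.67 Å in the transition structure. The guess of 2.36 Å for C8-Br6 is 0.31 Å shorter than the calculated value.

That leaves O2-C8. Here we write an O2-C8 distance of 1.45 Å at the path's product end and an O2-C8 distance of 1.86 Å in the transition state. The forecast of 2.02 Å for O2-C8 is 0.16 Å longer than the calculated value. The potential was built to copy ωB97M-V/def2-TZVPD.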